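`COC(=O)C[n:2]1[n:8][c:7](C)[o:5][c:1]1=O`

How much does one group on N2 change the way a five-membered ring gives up carbon dioxide? The ring of `COC(=O)C[n:2]1[n:8][c:7](C)[o:5][c:1]1=O` runs from N2 through N8, C7, O5 and C1 back to N2, with a methyl group on C7, a carbonyl oxygen on C1 and the (methoxycarbonyl)methyl group on N2. C7-O5 breaks and N2-C1 breaks, and C1 departs with O5 as carbon dioxide. What stays behind is `C[C:7]#[N+:8][N-:2]CC(=O)OC`, a chain of C7, N8 and N2 with a formal positive charge on N8 and a formal negative charge on N2. The second compound, `C[c:7]1[n:8][n:2](-c2c(F)c(F)c(F)c(F)c2F)[c:1](=O)[o:5]1`, is the same ring with a pentafluorophenyl group on N2 in place of the (methoxycarbonyl)methyl group, and its product is `C[C:7]#[N+:8][N-:2]c1c(F)c(F)c(F)c(F)c1F`. The one change stands on N2, an atom that loses a bond in this step. Does the barrier respond to that change, and in which direction? Does the response at the transition state appear in N2-C1, in C7-O5, whose atoms are not bonded to N2, or in both?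

The barrier is the place to start. The level is ωB97M-V/def2-TZVP//B3LYP-D3(BJ)/def2-SVP in the gas phase and the energies are given in electronic energy, unless something else is named; a barrier is counted from the reactant at its lowest located minimum. In the calculation, going from the (methoxycarbonyl)methyl member to the pentafluorophenyl member lowers the barrier in electronic energy above the reactant at its lowest located minimum at ωB97M-V/def2-TZVP//B3LYP-D3(BJ)/def2-SVP in the gas phase by 1.4 kcal/mol, from 57.8 kcal/mol to 56.4 kcal/mol.

The two transition states now come into view, one bond at a time, and bond orders are Wiberg bond orders in the IAO basis, at B3LYP-D3(BJ)/def2-SVP. The bond at the varied atom is the one to ask about: how long is N2-C1 at each saddle point? N2-C1 at the transition state of the pentafluorophenyl member, 1.76 Å, is longer than that bond at the transition state of the (methoxycarbonyl)methyl member, 1.67 Å. And what of C7-O5? C7-O5 at the transition state of the (methoxycarbonyl)methyl member, 2.45 Å, is longer than that bond at the transition state of the pentafluorophenyl member, 2.28 Å. How far have the two breaking bonds come in bond order? The mean share of their change in bond order that the two breaking bonds have made at the transition state of the (methoxycarbonyl)methyl member, 68%, and that at the transition state of the pentafluorophenyl member, 69%, are about the same. Within each member, which of the two has gone further? C7-O5 is further along than N2-C1 at the transition state of the (methoxycarbonyl)methyl member, and at the transition state of the pentafluorophenyl member, N2-C1 is less advanced than C7-O5. How evenly do the two bonds change? The synchronicity at the transition state of the (methoxycarbonyl)methyl member, 0.69, is smaller than that at the transition state of the pentafluorophenyl member, 0.78. Where on the path does the saddle point stand? The transition state is late in both members.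

The end of the step is the next question, with the open-chain product and carbon dioxide apart from each other. As computed, the reaction energy in electronic energy between the separate, relaxed molecules of the two sides at ωB97M-V/def2-TZVP//B3LYP-D3(BJ)/def2-SVP in the gas phase for the (methoxycarbonyl)methyl member, 52.2 kcal/mol, is higher than that for the pentafluorophenyl member, 44.4 kcal/mol. Computed at a second level, the barrier in electronic energy above the reactant at its lowest located minimum at B3LYP-D3(BJ)/def2-SVP in the gas phase for the pentafluorophenyl member, 50.9 kcal/mol, is lower than that for the (methoxycarbonyl)methyl member, 53.3 kcal/mol. At the transition state, does a bond distance go along with the barrier in this pair? In this pair the lower barrier in electronic energy above the reactant at its lowest located minimum at ωB97M-V/def2-TZVP//B3LYP-D3(BJ)/def2-SVP in the gas phase goes with the shorter C7-O5 distance at the transition state.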